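How high is the barrier of this one step, drawn here from left to right?

`c1(cnc(cc1)-n1[c:7]([cH:2]c(-c2ccccc2)n1)[O:1][C:5](C)([CH:3]=[CH2:4])C)C(F)(F)F>>FC(F)(F)c1cnc(cc1)N1N=C([C@@H:2]([CH2:4][CH:3]=[C:5](C)C)[C:7]1=[O:1])c1ccccc1`

The change drawn is a Claisen rearrangement of an allyl aryl ether.

Which bonds have to change? In the reactant, O1 is bonded to C5 and to the ring carbon C7, and C2 is a ring carbon bearing one hydrogen. In the product, O1 is bonded to C7 alone, and C2 carries C4. Two bonds are therefore at stake: C4-C2 forms and C5-O1 breaks. The drawn structures also show that O1-C7 rises to a double bond, C7-C2 becomes a single bond, C3-C5 becomes double and C4-C3 drops to a single bond.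

Which groups stand on or beside these atoms? C5 carries two methyl groups, and C3 links it to the methylene end C4. The ring of the reactant is five-membered and holds two adjacent nitrogens. C7 is bonded to a ring nitrogen that bears a pyridine ring with a trifluoromethyl group. The other ring neighbour of C2 bears a phenyl group.

How long are the two reacting bonds at the transition state? The reactant has C5-O1 of length 1.47 Å at the start of the path, and the product has a C4-C2 separation of 1.56 Å at the product end of the path. The saddle point shows C4-C2 measuring 2.28 Å and C5-O1 at 2.08 Å at the saddle.

What are the bond orders in that same structure? For what comes now, GFN2-xTB yielded the bond orders, of Wiberg's kind. The saddle point has C4-C2 with a bond order of 0.28 at the transition state and C5-O1 with a bond order of 0.28. Around C7 the same structure has C7-C2 with a bond order of 1.24 and O1-C7 with a bond order of 1.47. In the three-carbon chain there are C3-C5 with a bond order of 1.36 and C4-C3 with a bond order of 1.55.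

What, then, does this structure cost? Barriers start from the path's first minimum, in gas-phase electronic energy, unless noted. The neural network potential OrbMol v2 gave the structures and energies. In the calculation, the saddle point comes with a barrier of 24.7 kcal/mol. The barrier belongs to one starting conformer.

And where does the step stop? The calculation gives the step a -10.7 kcal/mol reaction energy, between the two end minima. The potential aims to copy ωB97M-V with def2-TZVPD. The energy of the saddle point was lowered by three tenths of a kcal/mol, a correction fitted to DFT on like steps.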